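Nothing is taken on trust here; the drawings are read atom by atom before anything else is said. The two starting structures are `C[n:7]1c(N)[cH:1][cH:6][cH:3]1` and `Nc1c[n:9][cH:5][n:10][n:11]1`. The former opens the first reaction, the latter the second reaction.

The first reaction's starting molecule is a ring of five atoms, four carbons and one nitrogen, drawn with delocalised ring bonds. The ring nitrogen is N7, and it bears a methyl group. Going round from N7, the next carbon bears an amino group and has no label. Then come C1, which bears H1, then C6 and C3, each with one hydrogen, and C3 is joined back to N7. Count the bonds to hydrogen off the drawing: three in the methyl group, two in the amino group, three on the ring carbons, eight altogether. Its product is drawn as `C[N:7]1C(N)=[C-:1][CH2:6][CH+:3]1`. C1-H1 breaks and C6-H1 forms: H1 moves from one ring carbon to its neighbour. The ring stays closed, and the methyl and amino groups stay where they were. New at the end are a C6 with two hydrogens, a C1 with no hydrogen and a formal negative charge, and a C3 with a formal positive charge. The carbon with the amino group is now drawn with a double bond to C1, and the other ring bonds are drawn single. Checked again at the end, the count of bonds to hydrogen is eight.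

The second reaction's starting molecule is a ring of six atoms, three carbons and three nitrogens, again drawn with delocalised ring bonds. One carbon bears an amino group; the carbon beside it bears a hydrogen; neither has a label. Then come N9, C5 with its one hydrogen, N10 and N11, and N11 is joined back to the carbon with the amino group. Bonds to hydrogen: two in the amino group and one on each of two ring carbons, four altogether. There is no methyl group. Its product is drawn as `NC(=C[N+:9]#[CH:5])[N:11]=[N-:10]`. C5-N10 breaks, and nothing is joined in return. With that the ring is open and a chain is left. At one end stands C5, still with its hydrogen, drawn with a triple bond to N9, which has a formal positive charge. At the other end stands N10 with a formal negative charge, drawn with a double bond to N11. Between them lie the two unlabelled carbons, now drawn with a double bond to each other, and the amino group is still on the carbon joined to N11. Every hydrogen stays on the atom that bore it at the start.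

Alike, by the drawings: each starting molecule is a single nitrogen-containing ring with an amino group on a ring carbon, each product is drawn with one formal positive and one formal negative charge, and in each the atoms at the end are the atoms at the start. Unlike: the ring sizes, the number of ring nitrogens, the methyl group, and what becomes of the ring, which stays closed in the first reaction and opens in the second reaction. In the first reaction the charged atoms are both carbons; in the second reaction both are nitrogens. On the hydrogen and on the number of molecules, one or more of the bonds that form or break in the first reaction end at a hydrogen atom, in the second reaction none does; both start from one molecule and end as one.

Each barrier is counted from the minimum at the reactant end of the path; all stand at ωB97M-V/def2-TZVP on geometries from B3LYP-D3(BJ)/def2-SVP in the gas phase. Temperature 298.15 K; zero-point and thermal terms from a frequency calculation at B3LYP-D3(BJ)/def2-SVP. From electronic energy to free energy, the first reaction's barrier in kcal/mol reads 78.9 (electronic energy), 75.9 (zero-point energy added), 75.8 (enthalpy), 76.1 (free energy, harmonic, 1 atm), 76.1 (free energy, low modes after Grimme, 1 M). The second reaction's barrier in kcal/mol: electronic energy 83.7; with zero-point energy 79.9; enthalpy 80.5; free energy (harmonic, 1 atm) 79.3; free energy (low modes after Grimme, 1 M) 79.3. A move of the standard state from 1 atm to 1 M changes neither free-energy barrier: one species goes in and one saddle point comes out in each reaction. The low modes' treatment after Grimme moves the first reaction's barrier by 0.0 and the second's by 0.0 kcal/mol in the last step, apart from the standard state.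

With the hydrogen shift set beside the ring opening, in electronic energy the second reaction's barrier is the higher by 4.8 kcal/mol, in free energy (low modes after Grimme, 1 M) by 3.2 kcal/mol: the gap has shrunk by 1.6 kcal/mol. H1 goes from C1 to C6, both carbons, and the first reaction's zero-point step, -3.0 kcal/mol, lies between the first and the last tenth of the 830 reactions from one molecule, where a hydrogen goes from carbon to carbon: median -3.7, first and last tenth -5.2 and -2.7 kcal/mol. Every hydrogen of the opened ring stays where it was, and -3.8 kcal/mol is the second reaction's zero-point step; the 5,257 reactions from one molecule with no hydrogen among the atoms whose bonds form or break have a median of -1.9, with the first tenth at -3.3 and the last at -0.8 kcal/mol: it lies below the first. Side by side, shift and opening: zero-point energy shifts the second reaction's barrier by -3.8 and the first reaction's by -3.0 kcal/mol; 0.8 kcal/mol lies between the two steps, and the lower one is the second reaction's. The drawings gave eight bonds to hydrogen in the methylated ring and four in the ring with three nitrogens; above 2,500 cm-1 the first reaction has eight modes in the reactant and seven at the saddle point, the second four and four; in both the first count equals the number of bonds to hydrogen atoms. C1-H1 breaks and C6-H1 forms in the hydrogen shift, and of the two zero-point steps the modes above 2,500 cm-1 give -4.6 in the first reaction and -0.4 kcal/mol in the second, 4.2 kcal/mol apart, the lower in the first reaction; all other modes together give +1.6 in the first and -3.4 kcal/mol in the second. Of the two reactions as a pair, the zero-point step is not the lower where a hydrogen is among the atoms whose bonds form or break: against the run of pairs of this kind, of which 79 in 100 show it.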